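Left-hand structure, `C[C:8](=O)[N:3](C)[CH2:4][O:5]O`: N3 is an amide nitrogen with three substituents, namely an acetyl group through C8, a methyl group, and the methylene carbon C4. C8 is the carbonyl carbon of that acetyl group, bearing its oxygen by a double bond and its own methyl group. C4 has two hydrogens and is bonded to both N3 and O5. O5 is the oxygen of a hydroperoxy group that is bonded to C4, and the terminal oxygen of that group carries the hydrogen. One molecule goes in, two come out, and the whole step as drawn is `C[C:8](=O)[N:3](C)[CH2:4][O:5]O>>C[N:3]=[CH2:4].C[C:8](=O)[O:5]O`. What is called its class here: steps of two public data sets, computed anew, whose bonds form, break and change in order between the same elements and in the same pattern as this one's.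

Now the bonds. The amide link N3-C8 breaks and C8-O5 forms: C8 now bears O5 in place of N3, and `C[C:8](=O)[O:5]O` is peracetic acid, with the acetyl group standing on the peroxide oxygen. C4-O5 breaks and C4-N3 rises to a double bond: `[CH2:4]=[N:3]C` is an imine, with C4 as its methylene end and the methyl group still on N3. The oxygen-oxygen bond stays as drawn, and so does the bond to its hydrogen. The carbonyl oxygen on C8 and both methyl groups are also outside the list of changing bonds. All three drawn structures are neutral, with no formal charges, and none of the three drawn molecules has a ring. At the saddle point, C8, N3, C4 and O5 form a ring of four atoms.

Counted from the minimum at the reactant end of the path: electronic energies, gas phase, geometries from B3LYP-D3(BJ)/def2-SVP throughout. This step's barrier reads 62.2 kcal/mol at M06-2X/def2-TZVP and 59.3 kcal/mol at ωB97M-V/def2-TZVP, a move by -2.9 kcal/mol. Among the 143 steps of its class computed alike the median move is -3.2 kcal/mol; between -3.8 kcal/mol and -2.0 kcal/mol lie eight of ten: this step lies inside that span. In eight of ten or more of these steps the class's median, added to the barrier at M06-2X/def2-TZVP, gave the barrier at ωB97M-V/def2-TZVP to within 1.2 kcal/mol: on a next step of the class computed alike allow for that much. For this step too the sum came within the allowance: 59.0 kcal/mol, 0.3 kcal/mol from its barrier at ωB97M-V/def2-TZVP; without the median added the miss is 2.9 kcal/mol; this step is one of the 143 steps counted.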